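Four groups sit on the carbon-carbon double bond of the starting material, and neither alkene carbon carries a hydrogen: `C/[C:3](=[C:6](\N)[C:1](=O)O)[N:2](N)N>>C[C:3]#[C:6]N.N[N:2](N)[C:1](=O)O`. This step is classed by the bonds that change in it: a carbon-nitrogen bond forms, a carbon-carbon bond breaks, a carbon-nitrogen bond breaks and a carbon-carbon double bond becomes a triple bond; the other members are steps that start from one molecule, taken from a public data set and computed anew, that share this pattern. In the steps of one class the same bonds change and the same ones share an atom; the members have at most 10 non-hydrogen atoms.

C3 carries a methyl group and N2. N2 is the middle atom of a chain of three nitrogens, with an amino group on either side of it. C6 carries an amino group and C1, the carbon of a carboxylic acid group, which has a carbonyl oxygen and a hydroxyl group on it. As drawn, the methyl group and the amino group on C6 lie on one side of the double bond, and N2 and C1 lie on the other. N2 is joined to C3, C3 to C6 and C6 to C1, so a chain of four atoms runs from N2 to C1. Every species in the step is drawn neutral, and one molecule goes in.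

N2-C1 forms, joining the nitrogen to the acid carbon. In the same step C1-C6 breaks, N2-C3 breaks, and C6-C3 rises to a triple bond. At the saddle point, N2, C1, C6 and C3 make up a ring of four atoms. Two molecules come out: an alkyne with the methyl group on C3 and the amino group on C6 at the ends of its new triple bond, and a molecule in which the acid group now sits on N2, beside the two amino groups.

On geometries from B3LYP-D3(BJ)/def2-SVP throughout: electronic energies in the gas phase, with barriers from the minimum at the reactant end of the path. This step's barrier reads 76.6 kcal/mol at B3LYP/def2-SVP and 76.5 kcal/mol at B3LYP-D3(BJ)/def2-SVP, a move by -0.1 kcal/mol. For that change the class's median is -0.1 kcal/mol over 56 steps computed alike; eight of ten lie between -1.1 kcal/mol and +0.5 kcal/mol; this step lies inside that span. In the median the class hardly moves, by -0.1 kcal/mol: what matters is the allowance; take the barrier at B3LYP/def2-SVP of a next step computed alike and add the median of its class; the barrier at B3LYP-D3(BJ)/def2-SVP should lie within 1.0 kcal/mol of that: it held in eight of ten or more of these steps. With nothing added this step's barriers at B3LYP/def2-SVP and at B3LYP-D3(BJ)/def2-SVP lie 0.1 kcal/mol apart; adding the median gives 76.5 kcal/mol and leaves 0.0 kcal/mol: within the allowance. This step is one of the 56 steps counted.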